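The 3,5-difluorophenyl member: `CO[C:3](=[S:4])[O:2][c:6]1ccc(-c2cc(F)cc(F)c2)cc1>>CO[C:3]([S:4][c:6]1ccc(-c2cc(F)cc(F)c2)cc1)=[O:2]`. The hydrogen member: `CO[C:3](=[S:4])[O:2][c:6]1ccccc1>>CO[C:3]([S:4][c:6]1ccccc1)=[O:2]`. One class holds both reactions shown: taken from left to right as drawn, either one is a 1,3 shift of an aryl group from oxygen to sulfur in O-aryl thiono compounds.

One swap is the whole change between the two: on the ring carbon para to C6, the 3,5-difluorophenyl member carries a 3,5-difluorophenyl group and the hydrogen member a hydrogen. Left-hand side, for both: a methoxy group on C3, C3 double-bonded to S4 and single-bonded to O2, and O2 joined to the ring at C6. The ring hangs on oxygen there, and the sulfur is terminal. Right-hand side, for both: the ring hangs on S4, and O2 is the terminal atom on C3. Bonds, told once: C6-S4 is new, absent on the left, and C6-O2 is gone. O2-C3 rises to a double bond and C3-S4 drops to a single bond, so C3 is a carbonyl carbon on the right, bearing the methoxy group and the sulfur. Now the place of the changed group: its ring carbon is neither an atom whose bonds change nor next to one. Three ring bonds lie between that carbon and C6, on both sides of the reaction. In the 3,5-difluorophenyl member the group is a second benzene ring, attached through one carbon-carbon bond, with a fluorine on each of its two positions meta to that link; those fluorines lie further off still.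

Reactants and products keep the structures optimised at B3LYP-D3(BJ)/def2-SVP, at whichever level their energy is computed; a difference of 1.0 kcal/mol or less is too close to call; above that, the lower reaction energy is the more negative or less positive one; right-hand side less left-hand side, taken between the reactant and the product, each at its lowest located minimum: that is either member's reaction energy; the reaction energies compared are electronic ones, for the gas phase. The reaction energies at B3LYP-D3(BJ)/def2-SVP are -15.6 kcal/mol (the 3,5-difluorophenyl member) and -12.8 kcal/mol (the hydrogen member); the difference comes to 2.8 kcal/mol, and the lower value belongs to the 3,5-difluorophenyl member. The 3,5-difluorophenyl member's reaction energy at B3LYP-D3(BJ)/def2-TZVP amounts to -18.7 kcal/mol, the hydrogen member's to -15.7 kcal/mol; the 3,5-difluorophenyl member's reaction energy is the lower of the two, by 3.0 kcal/mol. Run the hydrogen member's reaction forwards and the 3,5-difluorophenyl member's backwards, on paper: the energy of that exchange is the hydrogen member's reaction energy less the 3,5-difluorophenyl member's. Between B3LYP-D3(BJ)/def2-SVP and B3LYP-D3(BJ)/def2-TZVP the shifts in reaction energy are -3.1 kcal/mol for the 3,5-difluorophenyl member, -2.9 kcal/mol for the hydrogen member; that takes the difference from +2.8 kcal/mol to +3.0 kcal/mol: a change of 0.2 kcal/mol. The count for this class covers 160 pairs built from 145 reactions: by size, reaction energies shift by 2.4 kcal/mol in the median and differences change by 0.1 kcal/mol; eight in ten differences change by no more than 0.4 kcal/mol; a lower member can be named at B3LYP-D3(BJ)/def2-SVP in 60 pairs: at B3LYP-D3(BJ)/def2-TZVP the same member is lower in 51, the other in none, and the call is too close in 9; this pair was itself counted for the class. Given a further pair from this class, estimate the difference at B3LYP-D3(BJ)/def2-TZVP by the one at B3LYP-D3(BJ)/def2-SVP; eight times out of ten the two lie within 0.4 kcal/mol; the ranking is kept in 51 of 60 ranked pairs; a difference changes by 0.1 kcal/mol in the median, a reaction energy on its own shifts by 2.4 kcal/mol: at least twice as much; agreement between the two settings is counted; the accuracy of either level is a separate matter. Held against that rule, this pair's difference changes by 0.2 kcal/mol, within the rule's 0.4 kcal/mol; the ranking is the same both times: the 3,5-difluorophenyl member lies lower at B3LYP-D3(BJ)/def2-SVP and at B3LYP-D3(BJ)/def2-TZVP.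

How often such an estimate holds was counted on some computed cases of the class; for further cases it may hold less often.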